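Exam question: what happens along the path of `CC(=O)/[CH:1]=[N+:7](/C)[O-:5].FC[C:8]#[CH:2]>>CC(=O)[C@@H:1]1[N:7](C)[O:5][C:8](CF)=[CH:2]1`, and how high is its barrier?

The answer begins at the reactant end, with two separate molecules and every bond as drawn. One partner is `CC(=O)/[CH:1]=[N+:7](/C)[O-:5]`. Its C1 carries a carbonyl group and one hydrogen and is joined to N7 by a double bond. N7 carries a methyl group and O5, with a formal positive charge on N7 and a formal negative charge on O5. The other partner is `FC[C:8]#[CH:2]`. Its C8 carries the fluoromethyl group and is joined to C2, a terminal carbon with one hydrogen, by a triple bond.

The drawn product is `CC(=O)[C@@H:1]1[N:7](C)[O:5][C:8](CF)=[CH:2]1`. It holds a ring of five atoms, running from C1 through N7, O5, C8 and C2 back to C1, and both formal charges are gone. Two bonds form: C1-C2 and O5-C8. C1-N7 drops to a single bond. C2-C8 stands as a triple bond in the reactant and as a double bond in the ring. No bond breaks as drawn: C1 stays joined to N7, N7 to O5, and C8 to C2. The carbonyl group on C1 and the fluoromethyl group on C8 stay in place as substituents on the ring.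

As drawn, from left to right, this step is a 1,3-dipolar cycloaddition of a nitrone to an alkyne.

Now the path itself. For the energies, the level is B3LYP-D3(BJ)/def2-SVP in the gas phase, the energies are given in electronic energy and a barrier is counted from the complex of the two partners, unless something else is named. For the bonds, bond orders are Wiberg bond orders in the IAO basis.

Where on the path does the transition state lie? The transition state lies at 40% of the stretch of the path in which the bonds change. How high does it stand? The climb to it comes to a barrier of 13.4 kcal/mol above the complex of the two partners, in electronic energy at B3LYP-D3(BJ)/def2-SVP in the gas phase. Beside that stands a barrier of 15.3 kcal/mol above the complex of the two partners, in electronic energy at ωB97M-V/def2-TZVP//B3LYP-D3(BJ)/def2-SVP in the gas phase. How far have the bond changes come at this saddle point? Judged by how far the bond changes have come at the transition state, 32% on average (under 40% early, over 60% late), the transition state is early; the per cent of the stretch says where it lies on the way, which is another measure. The path runs in one stage.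

Beyond the saddle point, the atoms to look at are C1 and C2, and O5 and C8. 49% into the stretch of the path in which the bonds change, the electronic energy at B3LYP-D3(BJ)/def2-SVP in the gas phase stands at 12.3 kcal/mol above the complex of the two partners; C1-C2 is 2.02 Å long (bond order 0.49), O5-C8 is 2.04 Å long (0.41). The same two pairs of atoms, C1 with C2 and O5 with C8, are the ones to read at the next point. 99% into that stretch the energy stands at -29.5 kcal/mol; C1-C2 is 1.55 Å long (bond order 0.95), O5-C8 is 1.44 Å long (0.97). The path goes on beyond the point at 99% of that stretch: the energy there is still 11.8 kcal/mol above the minimum at the product end of the path. The calculation assigns the step a -41.3 kcal/mol reaction energy between the minima at the two ends of the path, in electronic energy at B3LYP-D3(BJ)/def2-SVP in the gas phase.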